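Faced with `C/[N+:2]([CH2-:7])=[CH:4]/[C:1](C)=O.C[Se][CH:8]=[CH2:9]>>C[Se][C@@H:8]1[C@@H:4]([C:1](C)=O)[N:2](C)[CH2:7][CH2:9]1`, the forecaster reasoned that the acetyl group on C4 would pull electron density away from that carbon. As drawn, from left to right, this step is a 1,3-dipolar cycloaddition of an azomethine ylide to an alkene. Partner A is `[CH2-:7]/[N+:2](C)=[CH:4]\[C:1](C)=O`, which bears C1, N2, C4 and C7, and partner B is `[CH2:9]=[CH:8][Se]C`, which bears C8 and C9. The drawn structures fix what has to happen: C4-C8 and C7-C9 form, and N2-C4 and C8-C9 drop to single bonds. The product is drawn with a five-membered ring that holds the nitrogen. The acetyl group stays on C4, and the methylseleno group stays on C8.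

Which ends should meet? The forecaster reasoned that C4 would be the stabilized, less nucleophilic end of partner A. It reasoned that the bare methylene C7 would carry the larger frontier coefficient. The forecaster argued that the methylseleno group would act as a donor through its lone pairs, so that C9 would be the electron-rich end of partner B. C8 should then be the end able to stabilize positive character. The forecaster concluded that C7 should reach C9 and that C4 and C8 should trail, with C7-C9 clearly shorter than C4-C8 at the saddle point.

And how high should the climb be? The forecaster judged the ylide a reactive dipole even with its acetyl group. It thought that the selenide would be only a weak activator and that the mismatch between the partners would raise the barrier somewhat. Both forming bonds should still be long at the saddle point, and the forecaster concluded that the transition state would be early.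

Now the calculation, one question at a time. Does the path pause anywhere between the partners and the ring? The path runs in one stage. Energy comes next, and a number means little until its terms are named. What follows is electronic energy with zero-point energy at PBE0-D3(BJ)/def2-TZVP on geometries from B3LYP-D3(BJ)/def2-SVP in the gas phase wherever nothing else is named, with each barrier counted from the complex of the two partners. The step as a whole carries a -42.9 kcal/mol reaction energy in electronic energy with zero-point energy between the minima at the two ends of the path at PBE0-D3(BJ)/def2-TZVP//B3LYP-D3(BJ)/def2-SVP in the gas phase. That number leaves the climb open. How high is it? On the geometries optimised at B3LYP-D3(BJ)/def2-SVP, the saddle point's and those of the minima on both sides, the barrier in electronic energy with zero-point energy above the complex of the two partners in the gas phase comes to 5.7 kcal/mol at B3LYP-D3(BJ)/def2-SVP, 7.2 kcal/mol at B3LYP/6-31G(d), 7.5 kcal/mol at B3LYP-D3(BJ)/def2-TZVP, 8.2 kcal/mol at M06-2X/def2-TZVP and 4.9 kcal/mol at PBE0-D3(BJ)/def2-TZVP. The blind forecast of 11.0 kcal/mol for the barrier in electronic energy with zero-point energy above the complex of the two partners at PBE0-D3(BJ)/def2-TZVP//B3LYP-D3(BJ)/def2-SVP in the gas phase came out 6.1 kcal/mol too high.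

A barrier alone hides what it is made of. What does it cost to distort each partner into its saddle-point shape? The electronic distortion energy of partner A at B3LYP-D3(BJ)/def2-SVP in the gas phase, 10.3 kcal/mol, and that of partner B, 9.5 kcal/mol, are about the same. Opposite those two costs stands an electronic interaction energy of -21.0 kcal/mol between the two distorted partners at the transition state at B3LYP-D3(BJ)/def2-SVP in the gas phase. Which frontier pairing lies closer? The gap from the HOMO of partner A to the LUMO of partner B at B3LYP-D3(BJ)/def2-SVP, 5.1 eV, is larger than the gap from the HOMO of partner B to the LUMO of partner A at B3LYP-D3(BJ)/def2-SVP, 4.4 eV.

Then the geometry, and lengths need a yardstick. What does each finished bond measure? Here the calculation has C4-C8 measuring 1.58 Å at the product end of the path and C7-C9 measuring 1.54 Å. With that in hand, what does the saddle point itself look like? The optimised structure has C4-C8 measuring 2.55 Å at the transition state. The forecast of 2.42 Å for C4-C8 came out 0.13 Å too short, which counts as a hit. The second forming bond comes next, with C7-C9 measuring 2.21 Å. The forecast of 2.18 Å for C7-C9 came out 0.03 Å too short, which counts as a hit.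

Distances say nothing directly about electrons, and any count of electrons needs a definition. The charges are IAO charges and the bond orders are of Wiberg's kind, in the IAO basis, at B3LYP-D3(BJ)/def2-SVP. Did charge cross between the partners? Partner A has given up 0.12 e of charge at the transition state, and partner B has taken up 0.12 e of charge at the transition state. What do the forming bonds carry at that point? The saddle point has a bond order of 0.22 for C4-C8 at the transition state and a bond order of 0.37 for C7-C9. What of the bonds already present in the partners? The same structure has a bond order of 1.60 for C8-C9, a bond order of 1.14 for C4-C1 and a bond order of 1.35 for C7-N2. One question remains: how far along is the change in the forming bonds? C4-C8 stands at 21% of its change in bond order, and C7-C9 stands at 35% of its change in bond order. On average the two forming bonds stand at 28% of their change in bond order. The blind forecast that the transition state would be early holds: the saddle point is early.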